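Let us put the structures on the board: `[Cl:4][c:8]1nc[nH]c1[C@@H]1C(C(=O)OCC)=C(C)NC(C)=C1C(=O)OCC1CCCCC1.[NH:6]1CCCC1>>C1(C)NC(=C(C(OCC2CCCCC2)=O)[C@H](c2[nH]cn[c:8]2[NH+:6]2CCCC2)C=1C(=O)OCC)C.[Cl-:4]`. The forecaster reasoned that two neutral partners would have to separate charge here, and that this should be costly in the gas phase. In kind, the step is an attack of a neutral amine on a chlorine-bearing heteroaryl carbon. We can read the changes off the drawing: C8-N6 forms and C8-Cl4 breaks. C8 is an imidazole ring carbon, with a ring nitrogen on one side and, on the other, the ring carbon that carries the dihydropyridine. In the product N6 bears a hydrogen and a positive charge, and chloride stands alone as an anion.

The forecaster judged the substrate a poor electrophile. It reasoned that the imidazole ring would push density into its carbons. The forecaster thought that attack at C8 would put negative charge mainly on the neighbouring ring carbon, and that this carbon would be poorly placed to pass it on to the imine nitrogen. The forecaster expected a single concerted step with no good anionic intermediate. It reasoned that contacts of the amine hydrogen and the ring hydrogen with the departing chloride should help, and that the strong nucleophilicity of the amine should help too. The forecaster judged that these aids would ease the barrier only in part.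

For the geometry, the forecaster reasoned that a step so uphill toward separated ions should have a late transition state. That picture would make C8-N6 largely formed. It would also make C8-Cl4 strongly stretched, with marked ionic character in the departing chloride.

Now we turn to the calculation. Both energies and geometries were produced by the neural network potential OrbMol v2. Numbers mean gas-phase electronic energy, measured from the separate molecules. For the height of the transition state we write down a barrier that comes to 31.5 kcal/mol. The blind guess of 48.0 kcal/mol for the barrier ended up 16.5 kcal/mol too high. The path started from one initial conformer.

Let us look at the bonds. Wiberg bond orders and charges stem from GFN2-xTB. Between the two partners, the pyrrolidine has given up electron density at the transition state, and the substrate has taken up electron density at the saddle point.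

We begin with the new bond, and the product picture has C8-N6 at 1.44 Å at the end of the path. Beside it we write C8-N6 at 1.84 Å at the saddle point. The guess of 1.70 Å for C8-N6 proved 0.14 Å too short. The same bond carries a bond order of 0.46 for C8-N6.

For the bond to chlorine, the board gets a bond order of 0.65 for C8-Cl4. The reactant picture has C8-Cl4 of length 1.72 Å in the path's first minimum. Against that stands C8-Cl4 at 2.02 Å in the transition structure. The forecast of 2.25 Å for C8-Cl4 came out 0.23 Å too long. The potential imitates ωB97M-V with def2-TZVPD. To agree with DFT on similar steps, the energy of the saddle point was lowered by three tenths of a kcal/mol.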